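`[Cl:8][C:9][Cl:4].C1COC([C:3]#[CH:1])O1`

Two bonds have to be made here, C9-C1 and C9-C3, and both of them end on one atom, the carbene carbon C9. No bond is drawn as breaking. The carbene `[Cl:8][C:9][Cl:4]` brings C9 with its two chlorine atoms, Cl8 and Cl4, and both are still on C9 in the drawn product. The alkyne `[CH:1]#[C:3]C1OCCO1` brings C1 and C3. C1 is the terminal carbon and carries a hydrogen, while C3 carries the ring carbon that lies between two oxygen atoms. The two alkyne carbons therefore differ in what they carry. That substituent is a five-membered ring, and none of its bonds stands among those that change. In the reactants, C9 has a bond to neither alkyne carbon. C1 and C3 are bonded to each other on both sides of the arrow: C1-C3 is drawn as a triple bond on the left and as a double bond on the right. C9 ends up joined to both C1 and C3, so a ring closes. The product `ClC1(Cl)C=C1C1OCCO1` holds a three-membered ring, and the five-membered ring is attached to it.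

The step drawn here, read from left to right, is an addition of a singlet carbene to an alkyne (a cyclopropene forms).

The drawn structures leave the path itself open. What are the distances from C9 to C1 and to C3 along it, and what bond orders go with them? Where does the transition state lie? How high is the barrier, in how many stages does the path run, and what energy separates its two ends?

Answering these takes two conventions. For the contacts at C9, bond orders are Wiberg bond orders in the IAO basis. For the energies, the level is B3LYP-D3(BJ)/def2-SVP in the gas phase and the energies are given in electronic energy, unless something else is named; a barrier is counted from the complex of the two partners.

The pair of contacts at C9 is the thing to read at each point of the path, with the energy beside it. In the calculation, at 2% of the stretch of the path in which the bonds change the electronic energy at B3LYP-D3(BJ)/def2-SVP in the gas phase is 0.7 kcal/mol above the complex of the two partners, with C9-C1 at 2.63 Å (bond order 0.08), C9-C3 at 2.89 Å (0.07).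

Where, then, is the transition state? The transition state lies at 25% of the stretch of the path in which the bonds change. Judged by how far the bond changes have come, the transition state is early. The height of that saddle point is the next matter. The computed path has a barrier in electronic energy above the complex of the two partners at B3LYP-D3(BJ)/def2-SVP in the gas phase that comes to 2.0 kcal/mol. Beside it stands a barrier in electronic energy above the complex of the two partners at ωB97M-V/def2-TZVP//B3LYP-D3(BJ)/def2-SVP in the gas phase that comes to 5.2 kcal/mol. And the number of stages? The path runs in one stage.

The same two contacts are the thing to read once more, past the transition state, with the energy beside them. Further on the computed path, at 49% of the stretch of the path in which the bonds change the electronic energy at B3LYP-D3(BJ)/def2-SVP in the gas phase is 6.8 kcal/mol below the complex of the two partners, with C9-C1 at 1.74 Å (bond order 0.75), C9-C3 at 2.42 Å (0.52).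

At 49% of that stretch the path is not yet at its end: the energy there lies 60.6 kcal/mol above the minimum at the product end of the path. The path as a whole has a -67.4 kcal/mol reaction energy in electronic energy between the minima at the two ends of the path at B3LYP-D3(BJ)/def2-SVP in the gas phase.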